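`CO[c:2]1[cH:6][cH:3]o[cH:1]1.c1csc([CH:9]=[O:8])c1>>CO[C:2]1=[CH:6][C@@H:3]2O[C@H:1]1[O:8][C@H:9]2c1cccs1`

`Br[c:2]1[cH:6][cH:3]o[cH:1]1.c1csc([CH:9]=[O:8])c1>>Br[C:2]1=[CH:6][C@H:3]2O[C@@H:1]1[O:8][C@@H:9]2c1cccs1`

The two reactions shown share their class: either one, taken from left to right as drawn, is a hetero-Diels-Alder reaction of a diene with a heterodienophile.

One group separates the two reactions: the methoxy member has a methoxy group on C2 of the furan ring, and the bromo member has a bromine atom on that carbon. On the left-hand side of each reaction stand two molecules: the substituted furan and a thiophene ring carrying an aldehyde group, with C9 as the aldehyde carbon and O8 as its oxygen. The furan ring runs through C1, C2, C6 and C3, and its ring oxygen is bonded to C1 and C3. On the right-hand side stands one bicyclic molecule. Two bonds form in both members: C3-C9 and C1-O8. They close a new ring of six atoms, C1, C2, C6, C3, C9 and O8, with the furan oxygen bridging C1 and C3. C9-O8 drops to a single bond, as do C3-C6 and C2-C1, while C6-C2 rises to a double bond. The changed group sits on C2 on both sides. C2 is itself an atom of the changing bonds C2-C1 and C6-C2. It stands next to C1, the carbon that bonds to O8, and C6 separates it from C3.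

Lower means more negative or less positive, and a lower member is named only where the two differ by more than 1.0 kcal/mol; the four numbers rest on the structures optimised at B3LYP-D3(BJ)/def2-SVP; a reaction energy is, for both members, the difference between the separate, relaxed molecules of the two sides, left-hand side subtracted from right-hand side; neither the kind of energy nor the medium changes: each number is an electronic reaction energy in the gas phase.

The methoxy member has a reaction energy of 1.4 kcal/mol at M06-2X/def2-TZVP, the bromo member one of 5.1 kcal/mol; the two differ by 3.7 kcal/mol, with the methoxy member the lower.

The reaction energies at ωB97M-V/def2-TZVP are -0.6 kcal/mol (the methoxy member) and 3.3 kcal/mol (the bromo member): the methoxy member is lower in reaction energy by 3.9 kcal/mol.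

Run the bromo member's reaction forwards and the methoxy member's backwards, on paper: the energy of that exchange is the bromo member's reaction energy less the methoxy member's.

The methoxy member's reaction energy shifts by -2.0 kcal/mol between M06-2X/def2-TZVP and ωB97M-V/def2-TZVP; the bromo member's shifts by -1.8 kcal/mol; the difference between the two changes by 0.2 kcal/mol, from +3.7 kcal/mol to +3.9 kcal/mol.

Within the class (527 counted pairs from 530 reactions), a pair's difference changes by a median of 0.2 kcal/mol, against 0.7 kcal/mol for a reaction energy alone, both as sizes; in eight pairs out of ten the change is 0.5 kcal/mol or less; a lower member is named at M06-2X/def2-TZVP in 373 pairs; at ωB97M-V/def2-TZVP that member stays lower in 354, gives way in none, and the call is too close in 19; this pair was itself counted.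

In the case of one more pair from this class, estimate the difference at ωB97M-V/def2-TZVP by the one at M06-2X/def2-TZVP; eight times out of ten the two lie within 0.5 kcal/mol; of the 373 ranked pairs the ranking survives in 354; one reaction energy alone shifts by 0.7 kcal/mol in the median, at least double the 0.2 kcal/mol of a difference; the 0.5 kcal/mol reflects how the differences scatter, not how accurate either level is.

For this pair the rule is off by 0.2 kcal/mol, a miss within the 0.5 kcal/mol that covers eight pairs in ten; at M06-2X/def2-TZVP as at ωB97M-V/def2-TZVP, the lower reaction energy belongs to the methoxy member.

How often such an estimate holds was counted on some computed cases of the class; for further cases it may hold less often.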